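On seeing the two structures, the forecaster asked first how their ends should meet. The reaction as drawn is `Cl[C:6]#[N+:9][N-:3]c1ccccc1.CO/[CH:1]=[CH:2]/C>>CO[C@@H:1]1[C:6](Cl)=[N:9][N:3](c2ccccc2)[C@H:2]1C`.

The step drawn here, read from left to right, is a 1,3-dipolar cycloaddition of a nitrile imine to an alkene.

Partner A is `Cl[C:6]#[N+:9][N-:3]c1ccccc1`, which bears N3, C6 and N9, and partner B is `C/[CH:2]=[CH:1]/OC`, which bears C1 and C2. In partner A a chlorine stands on C6 and a phenyl group on N3, with N9 between them. In partner B a methoxy group stands on C1 and a methyl group on C2. Two bonds form, C6-C1 and N3-C2, and the drawn product has a ring of five atoms: C1, C6, N9, N3 and C2.

What should the two forming bonds look like at the transition state? The forecaster reasoned that the methoxy group would polarise the double bond of partner B and make C2 its nucleophilic end. It expected C1 to carry the partial positive character that the oxygen lone pair would stabilise. To the forecaster, C6 would be the electrophilic terminus of the dipole and N3 the nucleophilic one. The pairing drawn here should then set electrophilic C6 against the less nucleophilic C1 and nucleophilic N3 against nucleophilic C2. The forecaster judged that pairing mismatched.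

The forecaster expected the mismatch to leave both forming bonds long. It expected the two lengths to lie close to each other, with C6-C1 a little the shorter.

How high should the barrier be, and where should the transition state lie? The forecaster judged partner A a reactive dipole and partner B a good partner for it. That should keep the barrier down, and the mismatch should push it up somewhat. With both bonds still long and the dipole only starting to bend, the transition state should come early.

Does the path stop anywhere on the way? The path has a single stage. Its saddle point has a single imaginary frequency of 252i cm-1. C6-C1 makes up 62% of the stretching of the two forming bonds in the imaginary mode, and N3-C2 makes up 38% of the stretching of the two forming bonds in the imaginary mode.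

How long are the two forming bonds at that point? The calculation sets a C6-C1 distance of 1.52 Å at the product end of the path beside a C6-C1 distance of 2.32 Å at the transition state. The forecast of 2.22 Å for C6-C1 turned out 0.10 Å too short, which counts as a hit.

For the bond at the nitrogen end, the computed path has an N3-C2 distance of 1.47 Å at the product end of the path beside an N3-C2 distance of 2.50 Å at the transition state. The forecast of 2.38 Å for N3-C2 turned out 0.12 Å too short, which counts as a hit.

Bond orders are Wiberg bond orders in the IAO basis and charges are IAO charges, at B3LYP-D3(BJ)/def2-SVP. How far have the bonds come at the saddle point? The optimised structure has C6-C1 with a bond order of 0.23 at the transition state and N3-C2 with a bond order of 0.18. Around the ring stand C6-N9 with a bond order of 1.98, C1-C2 with a bond order of 1.57 and N9-N3 with a bond order of 1.37. On average the two forming bonds stand at 21% of their change in bond order. The blind forecast that the transition state would be early holds: the saddle point is early.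

What does the whole step return in energy? Unless something else is named, barriers are counted from the separated molecules and given in electronic energy, in the gas phase, at M06-2X/def2-TZVP//B3LYP-D3(BJ)/def2-SVP. Over the step from the separate molecules to the ring, the calculation arrives at a reaction energy of -69.1 kcal/mol at M06-2X/def2-TZVP//B3LYP-D3(BJ)/def2-SVP in the gas phase, in electronic energy, between the separate, relaxed molecules of the two sides.

What does it cost to bend the two partners into their shapes at the saddle point? The electronic distortion energy of partner A at B3LYP-D3(BJ)/def2-SVP in the gas phase, 10.9 kcal/mol, is larger than that of partner B, 3.5 kcal/mol. Against these costs stands an electronic interaction energy of -13.4 kcal/mol between the two distorted partners at the transition state at B3LYP-D3(BJ)/def2-SVP in the gas phase.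

How high is the barrier itself? With the saddle point and the minima on both sides kept as optimised at B3LYP-D3(BJ)/def2-SVP, the barrier in electronic energy above the separated molecules in the gas phase comes to 8.5 kcal/mol at B3LYP/6-31G(d), 2.7 kcal/mol at PBE0-D3(BJ)/def2-TZVP and 7.2 kcal/mol at M06-2X/def2-TZVP. The blind forecast of 13.0 kcal/mol for the barrier in electronic energy above the separated molecules at M06-2X/def2-TZVP//B3LYP-D3(BJ)/def2-SVP in the gas phase turned out 5.8 kcal/mol too high.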